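`C[C:1](=O)[O:5][C:2](O)=[C:4]=N`

Note to self, start with the ring: at the saddle point of this step the reacting atoms C1, O5, C2 and C4 form a ring of four atoms, and the step as drawn is `C[C:1](=O)[O:5][C:2](O)=[C:4]=N>>[H]/N=[C:4](/[C:1](C)=O)[C:2](O)=[O:5]`. The class of this step gathers steps that start from one molecule, drawn from a public data set and recomputed at one level, in each of which, as here, a carbon-carbon bond forms, a carbon-oxygen bond breaks, a carbon-oxygen single bond becomes a double bond and a carbon-carbon double bond becomes a single bond. For the class it counts which bonds change and which of them share an atom, nothing else in the molecule; no member has more than 10 non-hydrogen atoms.

The reactant is an open-chain ketenimine: C2, C4 and the nitrogen are joined by two consecutive double bonds, and that nitrogen carries one hydrogen. C2 bears a hydroxyl group and O5. O5 is the ester oxygen that links C2 to C1. C1 is the carbonyl carbon of an acetyl group, holding a methyl group and a doubly bonded oxygen. In the step, C4-C1 forms and C1-O5 breaks, which hands the acetyl group from O5 to C4. C2-O5 rises to a double bond and C2-C4 drops to a single bond. The product is an open chain as well. New at C4 is the acetyl group, making C4 an imine carbon that bears C1, C2 and the doubly bonded nitrogen with its hydrogen. New at C2 is a carboxylic acid, with O5 as its carbonyl oxygen.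

One level throughout, B3LYP-D3(BJ)/def2-SVP, gas phase, geometries and harmonic frequencies included; in this class one molecule passes through the saddle point; each barrier is taken from the minimum at the reactant end of the path. A barrier with zero-point energy is the electronic barrier plus the change in the energy that vibrations retain at absolute zero. This step's barrier: 39.2 kcal/mol in electronic energy, 37.7 kcal/mol with zero-point energy; the correction is -1.5 kcal/mol. The class is counted over 79 steps: their median correction is -2.3 kcal/mol, and four in five of them fall between -3.1 kcal/mol and -1.4 kcal/mol; the step told here lies inside that range. With 2.3 kcal/mol taken off, the electronic barrier met the barrier with zero-point energy within 0.9 kcal/mol in at least four of five counted steps; the same serves for a further step of the class. What the median correction gives here, 36.9 kcal/mol, misses the computed 37.7 kcal/mol by 0.8 kcal/mol: inside the margin.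

How often such an estimate holds was counted on some computed cases of the class; for further cases it may hold less often.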